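`O=[C:6]1[CH2:3][C@:4](c2ccccc2)(c2ccccc2F)[O:8]1>>O=[C:6]=[O:8].Fc1ccccc1[C:4](c1ccccc1)=[CH2:3]`

`O=[C:6]1[CH2:3][C@@:4](c2ccccc2)(c2ccc(F)cc2)[O:8]1>>O=[C:6]=[O:8].Fc1ccc([C:4](c2ccccc2)=[CH2:3])cc1`

One class holds both reactions shown: taken from left to right as drawn, either one is a loss of carbon dioxide from a beta-lactone ([2+2] cycloreversion to an alkene).

The 2-fluorophenyl member and the 4-fluorophenyl member share one core, and the atom labels mean the same thing in both. Each left-hand side is a single molecule built on a four-membered ring of three carbons and one oxygen. In that ring the carbonyl carbon C6 is bonded to the methylene C3 and to the ring oxygen O8, and C4 is bonded to C3 and to O8. C4 carries two aromatic rings, a phenyl group and a fluorophenyl group. Each right-hand side holds two molecules. One is carbon dioxide, made up of C6, O8 and the carbonyl oxygen. The other is an alkene with C3 as its methylene end and C4 as the carbon bearing both aromatic rings.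

Reading the bonds off the drawing, C3-C6 breaks and C4-O8 breaks, so the four-membered ring is gone. C3-C4 rises to a double bond, and O8-C6 rises to a double bond.

The one change from member to member is where the fluorine stands on its aromatic ring. That ring is bonded to C4 on both sides of each reaction, so the group sits directly on an atom whose bonds change, while the fluorine itself stands out on the ring, off those atoms. In the 2-fluorophenyl member, the carbon bearing fluorine is next to the ring carbon bonded to C4. In the 4-fluorophenyl member, it lies straight across the ring from that carbon.

What is compared throughout is the reaction energy at B3LYP-D3(BJ)/def2-SVP in the gas phase; reactants and products keep the structures optimised at B3LYP-D3(BJ)/def2-SVP, where their harmonic frequencies are computed as well; lower means further towards the negative; at 1.0 kcal/mol or less apart, two reaction energies are too close to call; either member's reaction energy is a difference between the separate, relaxed molecules of the two sides: right-hand side less left-hand side; each free energy is that of ideal gases at 1 atm and 298.15 K; one molecule ends as two in both reactions: translation and rotation are gained at the cost of vibration, a gain of entropy that the free energy counts and the electronic energy does not.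

The 2-fluorophenyl member has a reaction energy of -9.8 kcal/mol in electronic energy, the 4-fluorophenyl member one of -12.1 kcal/mol; the difference comes to 2.3 kcal/mol, and the lower value belongs to the 4-fluorophenyl member.

Taken in free energy, the reaction energy is -23.2 kcal/mol in the 2-fluorophenyl member's case and -24.8 kcal/mol in the 4-fluorophenyl member's: the 4-fluorophenyl member is lower in reaction energy by 1.6 kcal/mol.

Run the 4-fluorophenyl member's reaction forwards and the 2-fluorophenyl member's backwards, on paper: the energy of that exchange is the 4-fluorophenyl member's reaction energy less the 2-fluorophenyl member's.

On going from electronic energy to free energy the reaction energy of the 2-fluorophenyl member shifts by -13.4 kcal/mol, the one of the 4-fluorophenyl member by -12.7 kcal/mol; the difference reads -2.3 kcal/mol in electronic energy and -1.6 kcal/mol in free energy and so changes by 0.7 kcal/mol.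

For 196 counted pairs from 106 reactions of the class, signs aside, the median is 13.7 kcal/mol for a reaction energy's shift and 0.4 kcal/mol for a difference's change, and 0.7 kcal/mol bounds the change in eight pairs out of ten; a lower member is named in electronic energy in 140 pairs; in free energy that member stays lower in 133, gives way in none, and the call is too close in 7; the pairs counted for the class include this pair.

Given a further pair from this class, take the difference as it stands in electronic energy and use that value in free energy: eight pairs out of ten stay within 0.7 kcal/mol; the lower member stays the lower in 133 of 140 pairs that can be ranked; a difference changes by 0.4 kcal/mol in the median, a reaction energy on its own shifts by 13.7 kcal/mol: at least twice as much; the counts compare one setting with the other and give no verdict on the harmonic treatment.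

This pair: a change of 0.7 kcal/mol in the difference, within the 0.7 kcal/mol that covers eight pairs in ten; in electronic energy as in free energy, the lower reaction energy belongs to the 4-fluorophenyl member.

How often such an estimate holds was counted on some computed cases of the class; for further cases it may hold less often.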